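`C=[C:2]1[N:9]=[C:3](C)N=[C:7]1C`

Four reacting atoms, C2, N9, C3 and C7, make up the ring at the saddle point of this step: `C=[C:2]1[N:9]=[C:3](C)N=[C:7]1C>>C=[C:2]=[N:9][C:3]1(C)N=[C:7]1C`. A class here gathers steps in which the same bonds change; in this step a carbon-carbon bond forms, a carbon-carbon bond breaks, a carbon-nitrogen single bond becomes a double bond and a carbon-nitrogen double bond becomes a single bond; its fellow members are steps that start from one molecule, from two public data sets, recomputed here. In the steps of one class the same bonds change and the same ones share an atom; the members have at most 10 non-hydrogen atoms.

The reactant is a five-membered ring of three carbons and two nitrogens, running C2, N9, C3, an unlabelled nitrogen, C7 and back to C2. C2 carries a methylene group outside the ring and has single bonds to N9 and C7. N9 is double-bonded to C3. C3 carries a methyl group and has a single bond to the unlabelled nitrogen, which is double-bonded to C7. C7 carries the second methyl group. C3 and C7 are both bonded to that nitrogen and have no bond to each other. In the step, C3-C7 forms and C7-C2 breaks. C2-N9 rises to a double bond and C3-N9 drops to a single bond. The product has a new three-membered ring of C3, C7 and the unlabelled nitrogen. C3 now bears four single bonds, to its methyl group, N9, C7 and the ring nitrogen. C7 now bears C3 in place of C2. On C3 hangs a new open chain in which N9 is double-bonded to C2, and C2 is double-bonded to the methylene carbon.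

Both barriers count from the minimum at the reactant end of the path, at B3LYP-D3(BJ)/def2-SVP in the gas phase, with geometries and harmonic frequencies of that level; in this class one molecule passes through the saddle point. At absolute zero the vibrations still hold energy, the zero-point energy; its change up to the saddle point corrects the electronic barrier. The electronic barrier of this step, 99.5 kcal/mol, becomes 95.0 kcal/mol with zero-point energy: the correction amounts to -4.5 kcal/mol. 139 of this class's steps give a median correction of -2.6 kcal/mol; their middle four fifths span -3.7 kcal/mol to -1.7 kcal/mol; the step told here lies under that range. The rule to carry over: electronic barrier less 2.6 kcal/mol gives the barrier with zero-point energy, within 1.1 kcal/mol for at least four in five counted steps. For this step the median correction gives 96.9 kcal/mol, the computed barrier 95.0 kcal/mol: a gap of 1.9 kcal/mol, outside the margin.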